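Start with the drawing and nothing else: `Cl[C:5]([CH:6]=[C:9]=[O:3])=[O:2].FC(F)[CH:8]=[O:4]>>FC(F)[C@H:8]1[O:2][C:5](Cl)=[CH:6][C:9](=[O:3])[O:4]1`. C5 carries a chlorine and the carbonyl oxygen O2, and it is bonded to C6. C9, next door to C6, is the ketene carbon, with O3 on it. In the second molecule the aldehyde carbon C8 carries a difluoromethyl group and a hydrogen, and O4 is its carbonyl oxygen.

What must change? Two bonds form, O2-C8 and C9-O4. The product as drawn holds a six-membered ring. C5-C6 rises to a double bond, while O2-C5, C6-C9 and C8-O4 each drop to a single bond. The step drawn here, read from left to right, is a [4+2] cycloaddition of an alpha-oxoketene with a carbonyl compound to a 1,3-dioxin-4-one.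

What has to be known now is how high the saddle point lies. Above what? In which kind of energy? Those terms have to be fixed before any figure means anything. Here, the level is ωB97M-V/def2-TZVP//B3LYP-D3(BJ)/def2-SVP in the gas phase and the energies are given in electronic energy, unless something else is named; a barrier is counted from the separated molecules. Counted that way, the calculation finds a barrier of 6.7 kcal/mol in electronic energy above the separated molecules at ωB97M-V/def2-TZVP//B3LYP-D3(BJ)/def2-SVP in the gas phase.

Is a bare electronic figure all there is to know? With zero-point energy the count comes to a barrier of 8.8 kcal/mol in electronic energy with zero-point energy above the separated molecules at ωB97M-V/def2-TZVP//B3LYP-D3(BJ)/def2-SVP in the gas phase. What about thermal terms? Enthalpy brings a barrier of 8.0 kcal/mol in enthalpy above the separated molecules at ωB97M-V/def2-TZVP//B3LYP-D3(BJ)/def2-SVP in the gas phase. And once free energy is asked for? The harmonic treatment brings a barrier of 21.9 kcal/mol in free energy (harmonic, 1 atm) above the separated molecules at ωB97M-V/def2-TZVP//B3LYP-D3(BJ)/def2-SVP in the gas phase. Are the low modes a worry? Treated after Grimme, they give a barrier of 22.5 kcal/mol in free energy (low modes after Grimme, 1 atm) above the separated molecules at ωB97M-V/def2-TZVP//B3LYP-D3(BJ)/def2-SVP in the gas phase.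

Which reference state applies? The standard state names the condition at which each species is counted, and for a dissolved species it is a fixed concentration in place of a fixed gas pressure. On that footing the harmonic treatment gives a barrier of 20.0 kcal/mol in free energy (harmonic, 1 M) above the separated molecules at ωB97M-V/def2-TZVP//B3LYP-D3(BJ)/def2-SVP in the gas phase. The treatment after Grimme gives a barrier of 20.6 kcal/mol in free energy (low modes after Grimme, 1 M) above the separated molecules at ωB97M-V/def2-TZVP//B3LYP-D3(BJ)/def2-SVP in the gas phase.

Must the count start from separated molecules? The two partners also form a complex, the minimum at the reactant end of the path. From that minimum, the calculation has a barrier of 11.1 kcal/mol in electronic energy above the complex of the two partners at ωB97M-V/def2-TZVP//B3LYP-D3(BJ)/def2-SVP in the gas phase. How far apart do the two zeros lie? Counted from the complex of the two partners the barrier in electronic energy at B3LYP-D3(BJ)/def2-SVP in the gas phase is 5.9 kcal/mol higher than counted from the separated molecules. One caution: in a basis of this size each partner borrows the other's basis functions once the two are close, which lowers the complex and the transition state by a few kcal/mol against the separated molecules (basis-set superposition).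

Where does the step lead? The step has a -16.0 kcal/mol reaction energy in electronic energy between the minima at the two ends of the path at B3LYP-D3(BJ)/def2-SVP in the gas phase. The step shows a -17.6 kcal/mol reaction energy in electronic energy between the minima at the two ends of the path at ωB97M-V/def2-TZVP//B3LYP-D3(BJ)/def2-SVP in the gas phase.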